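`COC[N:8]=[N+:2]=[N-:4].CS(=O)(=O)[C:7](C)=[CH2:1]`

I start with the groups. N8 carries the methoxymethyl group. N4 is the bare end of the azide chain, and N2 sits in the middle. The alkene has two different ends. C7 carries a methyl group and a methylsulfonyl group. C1 is a plain methylene end.

Here is the step as drawn: `COC[N:8]=[N+:2]=[N-:4].CS(=O)(=O)[C:7](C)=[CH2:1]>>COC[N:8]1[N:2]=[N:4][C@@:7](C)(S(C)(=O)=O)[CH2:1]1`.

As drawn, from left to right, this step is a 1,3-dipolar cycloaddition of an azide to an alkene.

Two bonds form: N8-C1 and N4-C7. C1-C7 drops to a single bond. N8-N2 drops to a single bond. The product ring counts five atoms: N8, N2, N4, C7 and C1.

Now the height of the climb. The forecaster reasoned that an azide would be a sluggish partner for a simple alkene. It thought the azide would have to bend considerably on the way up. The forecaster expected the sulfonyl group to activate the alkene and to lower the barrier. It argued that the methyl on C7 would hamper the new N4-C7 bond.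

Then the energy of the whole step. The forecaster judged that two new sigma bonds in a five-membered ring should pay well for the lost pi bonds. It expected the quaternary carbon C7 to give some of that back.

I need a convention before I commit to any number. The level is ωB97M-V/def2-TZVP//B3LYP-D3(BJ)/def2-SVP in the gas phase, the energies are given in electronic energy and a barrier is counted from the separated molecules, unless something else is named. The calculation finds a barrier that comes to 16.2 kcal/mol above the separated molecules, in electronic energy at ωB97M-V/def2-TZVP//B3LYP-D3(BJ)/def2-SVP in the gas phase. The blind forecast of 20.0 kcal/mol for the barrier in electronic energy above the separated molecules at ωB97M-V/def2-TZVP//B3LYP-D3(BJ)/def2-SVP in the gas phase turned out 3.8 kcal/mol too high.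

That is the bare electronic energy. I add the terms one at a time. Zero-point energy comes next, and I write down a barrier that comes to 17.5 kcal/mol above the separated molecules, in electronic energy with zero-point energy at ωB97M-V/def2-TZVP//B3LYP-D3(BJ)/def2-SVP in the gas phase.

The enthalpy of activation is the heat taken up at constant pressure in going from the starting molecules to the saddle point. Its value is a barrier that comes to 16.9 kcal/mol above the separated molecules, in enthalpy at ωB97M-V/def2-TZVP//B3LYP-D3(BJ)/def2-SVP in the gas phase. Going from electronic energy to enthalpy at B3LYP-D3(BJ)/def2-SVP in the gas phase moves the barrier, counted from the separated molecules, by 0.7 kcal/mol: the two values count as about the same.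

Now I move to free energy. The calculation reaches a barrier that comes to 31.1 kcal/mol above the separated molecules, in free energy (harmonic, 1 atm) at ωB97M-V/def2-TZVP//B3LYP-D3(BJ)/def2-SVP in the gas phase. Going from electronic energy to free energy (harmonic, 1 atm) at B3LYP-D3(BJ)/def2-SVP in the gas phase raises the barrier, counted from the separated molecules, by 14.9 kcal/mol.

The low modes are the next thing to treat. With them I note a barrier that comes to 31.5 kcal/mol above the separated molecules, in free energy (low modes after Grimme, 1 atm) at ωB97M-V/def2-TZVP//B3LYP-D3(BJ)/def2-SVP in the gas phase.

The standard state remains. I take a barrier that comes to 29.2 kcal/mol above the separated molecules, in free energy (harmonic, 1 M) at ωB97M-V/def2-TZVP//B3LYP-D3(BJ)/def2-SVP in the gas phase. Both changes applied, the entry is a barrier that comes to 29.6 kcal/mol above the separated molecules, in free energy (low modes after Grimme, 1 M) at ωB97M-V/def2-TZVP//B3LYP-D3(BJ)/def2-SVP in the gas phase.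

So far I have counted from the separated molecules. The other zero is the minimum at the reactant end of the path. From there I get a barrier that comes to 22.2 kcal/mol above the complex of the two partners, in electronic energy at ωB97M-V/def2-TZVP//B3LYP-D3(BJ)/def2-SVP in the gas phase. In free energy I get a barrier that comes to 25.2 kcal/mol above the complex of the two partners, in free energy (harmonic, 1 M) at ωB97M-V/def2-TZVP//B3LYP-D3(BJ)/def2-SVP in the gas phase. Counted from the complex of the two partners the barrier in electronic energy at B3LYP-D3(BJ)/def2-SVP in the gas phase is 10.0 kcal/mol higher than counted from the separated molecules. The depth of the complex is no sharp number here: in a double-zeta basis close partners borrow each other's basis functions, and that lowers both the complex and the transition state by a few kcal/mol against the separated molecules.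

Last, where the step leads. The path shows a reaction energy of -26.2 kcal/mol between the minima at the two ends of the path, in electronic energy at ωB97M-V/def2-TZVP//B3LYP-D3(BJ)/def2-SVP in the gas phase. The geometry level gives a reaction energy of -23.7 kcal/mol between the minima at the two ends of the path, in electronic energy at B3LYP-D3(BJ)/def2-SVP in the gas phase. The step has a reaction energy of -34.1 kcal/mol between the separate, relaxed molecules of the two sides, in electronic energy at ωB97M-V/def2-TZVP//B3LYP-D3(BJ)/def2-SVP in the gas phase. The blind forecast of -28.0 kcal/mol for the reaction energy in electronic energy between the separate, relaxed molecules of the two sides at ωB97M-V/def2-TZVP//B3LYP-D3(BJ)/def2-SVP in the gas phase turned out 6.1 kcal/mol too high.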